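I start with the drawings. I have two open cations, `[CH2:2]=[CH:5][C+]([CH:1]=[CH2:4])c1ccc(OC)cc1` and `[CH2:2]=[CH:5][C+]([CH:1]=[CH2:4])C(C)(C)C`. Each has a central carbon with a formal plus charge and two vinyl arms. C1 and C4 make one arm, C5 and C2 the other. The methylene ends are C4 and C2. The one change sits on the central carbon: a 4-methoxyphenyl group in one member, a tert-butyl group in the other. That carbon is joined to C1 and C5, and the group stands right beside those two atoms. Now the step itself, `COc1ccc([C+]([CH:5]=[CH2:2])[CH:1]=[CH2:4])cc1>>COc1ccc(C2=[CH:1][CH2:4][CH2:2][CH+:5]2)cc1`, and its twin `CC(C)(C)[C+]([CH:5]=[CH2:2])[CH:1]=[CH2:4]>>CC(C)(C)C1=[CH:1][CH2:4][CH2:2][CH+:5]1`. C2-C4 forms. C2-C5 drops to a single bond. C1-C4 drops to a single bond. The bond from the central carbon to C1 rises to a double bond. The drawn product is a five-membered ring cation. Its formal charge stands on C5.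

The forecaster reasoned that the 4-methoxyphenyl group would strongly stabilise the open cation, through the ring and the methoxy oxygen. It expected charge to leave the central carbon on the way to the transition state. The aryl group should then help the transition state less than the reactant, and the barrier should go up. The forecaster thought a tert-butyl group would stabilise the central carbon only weakly, and that it would have less to lose on the way. The forecaster concluded that the tert-butyl member would have the lower barrier. It also guessed how wide the gap between the two barriers would be.

Unless something else is named, an energy here is an electronic energy at ωB97M-V/def2-TZVP on geometries from B3LYP-D3(BJ)/def2-SVP in the gas phase, and a barrier is counted from the reactant at its lowest located minimum. The blind forecast that the tert-butyl member would have the lower barrier holds: the barrier in electronic energy above the reactant at its lowest located minimum at ωB97M-V/def2-TZVP//B3LYP-D3(BJ)/def2-SVP in the gas phase for the 4-methoxyphenyl member, 16.3 kcal/mol, is higher than that for the tert-butyl member, 6.7 kcal/mol. On the size of the gap, the blind forecast of 6.0 kcal/mol for the gap by which the tert-butyl member would lie below the other, both barriers taken in electronic energy above the reactant at its lowest located minimum at ωB97M-V/def2-TZVP//B3LYP-D3(BJ)/def2-SVP in the gas phase, came out 3.6 kcal/mol too small.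

What does the change of group do to the barrier? The barrier in electronic energy above the reactant at its lowest located minimum at ωB97M-V/def2-TZVP//B3LYP-D3(BJ)/def2-SVP in the gas phase of the 4-methoxyphenyl member lies 9.6 kcal/mol above that of the tert-butyl member. One more pair of barriers belongs here. The barrier in electronic energy above the reactant at its lowest located minimum at B3LYP-D3(BJ)/def2-SVP in the gas phase for the 4-methoxyphenyl member, 18.9 kcal/mol, is higher than that for the tert-butyl member, 7.8 kcal/mol.

Now I look at each transition state. By bond order is meant the Wiberg bond order in the IAO basis, by charge the IAO charge, at B3LYP-D3(BJ)/def2-SVP. The bond to ask about is the new one, between the two methylene ends. In the optimised structures, C2-C4 at the transition state of the tert-butyl member, 2.22 Å, is longer than that bond at the transition state of the 4-methoxyphenyl member, 2.07 Å. I place each saddle point on its path. The transition state of the tert-butyl member is early, and the transition state of the 4-methoxyphenyl member is central.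

Next, the charges on the two atoms of the new bond. I find C2 with a charge of -0.17 e at the transition state of the tert-butyl member and C2 with a charge of -0.19 e at the transition state of the 4-methoxyphenyl member. At the other end of the new bond, the charge on C4 at the transition state of the tert-butyl member, -0.16 e, is more positive than that at the transition state of the 4-methoxyphenyl member, -0.19 e.

Then I go to where each step ends, the ring cation. Here the reaction energy in electronic energy between the separate, relaxed molecules of the two sides at ωB97M-V/def2-TZVP//B3LYP-D3(BJ)/def2-SVP in the gas phase for the 4-methoxyphenyl member, -7.0 kcal/mol, is higher than that for the tert-butyl member, -22.2 kcal/mol.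

Does the C2-C4 distance at the transition state go along with the barrier here?

In this pair the lower barrier in electronic energy above the reactant at its lowest located minimum at ωB97M-V/def2-TZVP//B3LYP-D3(BJ)/def2-SVP in the gas phase goes with the longer C2-C4 distance at the transition state.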